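The bonds at issue carry their atom labels in `Clc1cccc([C:2]#[N+:7][CH-:4][C:5]2=[C:6]([CH3:1])CCC2)c1>>Clc1cccc(/[CH:2]=[N:7]/[CH:4]=[C:5]2/CCC[C:6]2=[CH2:1])c1`. H1-C2 forms, and H1-C1 breaks. The step drawn here, read from left to right, is a [1,6] shift of hydrogen from a methyl group, cis to the dipole on the far carbon of the vinyl group, to the nitrile carbon of a C-vinyl nitrile ylide, giving a 2-azatriene. H1 starts on the methyl carbon C1, and C1 is joined to C6. C6 and C5 are the two carbons of the double bond in a five-membered ring. C5 carries C4, the carbon with the formal negative charge, and C4 is joined to N7, the nitrogen with the formal positive charge. N7 is triple-bonded to C2, which also bears the chlorophenyl group. Between the two ends of the step, C1-C6 rises to a double bond, C5-C4 rises to a double bond, C6-C5 drops to a single bond, and N7-C2 drops to a double bond.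

Bond orders are Wiberg bond orders in the IAO basis and charges are IAO charges, at B3LYP-D3(BJ)/def2-SVP. How long are the two bonds to H1 at the saddle point, how far has each come, and where does that point lie between reactant and product? The ends of the path hold H1-C1 measuring 1.10 Å at the reactant end of the path and H1-C2 measuring 1.11 Å at the product end of the path. The migrating H1 then stands between C1 and C2, with 1.43 Å for H1-C2 and 1.31 Å for H1-C1 at the transition state, and the saddle point has a single imaginary frequency of 1167i cm-1. Which of the two has come further? H1-C1 and H1-C2 are about equally far along at the transition state. In terms of bond order, H1-C2 has covered 43% of the way to its product bond order at the transition state, and H1-C1 has covered 44% of the way to its product bond order. The saddle point is central, and the path runs in one stage.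

What of the other bonds along the chain from C1 to N7? The chain holds C1-C6 with a bond order of 1.25 at the transition state and C5-C4 with a bond order of 1.27. It also holds C6-C5 with a bond order of 1.49 and C4-N7 with a bond order of 1.44. What charge does H1 carry across? The path has H1 with a charge of 0.13 e at the reactant end of the path and H1 with a charge of 0.12 e at the transition state.

How high is the climb, and where does the step end? The setting, unless another is named: electronic energy, ωB97M-V/def2-TZVP//B3LYP-D3(BJ)/def2-SVP, the gas phase, with a barrier measured from the reactant at its lowest located minimum. In the calculation, level after level on the same structures (the saddle point and the minima on both sides, from B3LYP-D3(BJ)/def2-SVP), the barrier in electronic energy above the reactant at its lowest located minimum in the gas phase reads 14.3 kcal/mol at B3LYP-D3(BJ)/def2-SVP, 18.1 kcal/mol at M06-2X/6-311+G(d,p), 17.1 kcal/mol at M06-2X/6-31G(d), 17.1 kcal/mol at ωB97X-D/def2-TZVP and 17.7 kcal/mol at ωB97M-V/def2-TZVP. With a continuum medium in place, going from the gas phase to the SMD (solvation model based on density) continuum model of acetonitrile at B3LYP-D3(BJ)/def2-SVP, in electronic energy, raises the barrier, counted from the reactant at its lowest located minimum, by 1.8 kcal/mol. The step closes with a -24.8 kcal/mol reaction energy at ωB97M-V/def2-TZVP//B3LYP-D3(BJ)/def2-SVP in the gas phase, in electronic energy, between the reactant and the product, each at its lowest located minimum.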